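`CN(C)C(=O)[CH:5]=[N+:3]=[N-:4].C[C:7]#[C:1]C>>CN(C)C(=O)[C@@H:5]1[N:3]=[N:4][C:1](C)=[C:7]1C`

`C[CH:5]=[N+:3]=[N-:4].C[C:7]#[C:1]C>>C[C@@H:5]1[N:3]=[N:4][C:1](C)=[C:7]1C`

Each of the two reactions drawn here, read from left to right, is a 1,3-dipolar cycloaddition of a diazo compound to an alkyne.

The single change between the two structures lies on C5 of the diazo compound: the dimethylcarbamoyl member carries a dimethylcarbamoyl group there, a carbonyl carbon bonded to C5 and bearing oxygen and a dimethylamino nitrogen, and the methyl member carries a methyl group. That group is attached directly to C5, an atom that gains a bond in the reaction. In both members C5 also bears one hydrogen and is doubly bonded to N3, which carries a formal positive charge, while the terminal N4 carries a formal negative charge. The partner is the same in both members: an alkyne whose triple bond joins C7 and C1, each of these two atoms bearing a methyl group. Two bonds form in both reactions, C5-C7 and N4-C1, and no bond is drawn as breaking. C5-N3 drops to a single bond, and C7-C1 drops to a double bond. The product of each member is a neutral ring of five atoms, C5, N3, N4, C1 and C7, with a double bond between the two nitrogens and another between C1 and C7. In each product C5 is a stereocentre as drawn, bearing one hydrogen and the varied group.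

The numbers compared are electronic energies at B3LYP-D3(BJ)/def2-SVP; the two barriers have the same kind of zero: the separated molecules; at 1.0 kcal/mol or less a gap counts as too close to call; no structure is optimised anew in the solvent model: the geometries are the gas-phase ones.

In the gas phase the calculation gives 18.3 kcal/mol for the dimethylcarbamoyl member and 15.0 kcal/mol for the methyl member; between the two lies a gap of 3.3 kcal/mol, the methyl member being the lower.

In a conductor-like polarizable continuum model of acetonitrile, the dimethylcarbamoyl member has a barrier of 21.4 kcal/mol and the methyl member one of 16.4 kcal/mol: the two lie 5.0 kcal/mol apart, and the methyl member has the lower barrier.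

The dimethylcarbamoyl member's barrier moves by +3.1 kcal/mol from the gas phase to the conductor-like model of acetonitrile, the methyl member's by +1.4 kcal/mol; taken as the methyl member's barrier less the dimethylcarbamoyl member's, the gap is -3.3 kcal/mol in the gas phase and -5.0 kcal/mol in the conductor-like model of acetonitrile, a move of 1.7 kcal/mol.

Across 326 counted pairs of 312 reactions in this class, a gap moves by 0.6 kcal/mol in the median where a barrier moves by 1.5 kcal/mol (sizes alone), and by 1.4 kcal/mol or less in eight pairs of ten; of the 225 pairs whose gap is called in the gas phase, the order in the conductor-like model of acetonitrile is the same in 203, the reverse in 1 and too close to call in 21; the count takes in this pair too.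

As for a further pair of this class, what the gap is in the gas phase serves as the estimate in the conductor-like model of acetonitrile, and eight of ten stay within 1.4 kcal/mol of that; against a gap's 0.6 kcal/mol, a barrier's own median move is 1.5 kcal/mol: twice as much or more; these numbers are on the change of medium alone, not on how true the continuum model is.

This pair's gap moves by 1.7 kcal/mol, beyond the allowance of 1.4 kcal/mol; and the order stands: the lower barrier is the methyl member's in the gas phase and in the conductor-like model of acetonitrile.

How often such an estimate holds was counted on some computed cases of the class; for further cases it may hold less often.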